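How far can the median of a class stand in for one of its members? The question is taken up for a single addition, `C[C:4](C)=[CH:8]N.N[CH:5]=[O:7]>>C[C:4]1(C)[CH:5](N)[O:7][CH:8]1N`, and it is put to the geometry of the saddle point and then to the barrier.

The structures come before the numbers. In `C[C:4](C)=[CH:8]N` the carbon C4 bears two methyl groups and is joined by a double bond to C8, which bears an amino group. In `N[CH:5]=[O:7]` the carbon C5 bears an amino group and is joined by a double bond to O7. The product `C[C:4]1(C)[CH:5](N)[O:7][CH:8]1N` is a ring of four atoms, three carbons and one oxygen. To reach it, C4-C5 forms and C8-O7 forms, while C4-C8 drops to a single bond and C5-O7 drops to a single bond. The four reacting atoms form a ring of four at the transition state.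

What defines the set against which this case is held?

The members of the class share this much: C4-C5 and C8-O7 form, and C4-C8 and C5-O7 change their bond order, from two reactant molecules, in the RGD1 data set, computed anew at B3LYP-D3(BJ)/def2-SVP. Nothing else is shared by rule. The numbers of the class are counted over 40 of the reactions of this class from the RGD1 data set that we have computed anew, each with a path of our own that joins its two ends.

The geometry is the first test. How long are the two forming bonds at the saddle point, and what does the card say of them beforehand? For the carbon-oxygen contact the card records a 10th-percentile C8-O7 length of 1.93 Å at the transition states of the class. For the carbon-carbon bond, the class card's estimate of 1.85 Å for C4-C5 at the transition state, made without this reaction, came out 0.12 Å too long. For the other bond, the class card's estimate of 2.12 Å for C8-O7 at the transition state, made without this reaction, came out 0.18 Å too short. The optimised saddle point itself has lengths of 1.73 Å for C4-C5 and 2.30 Å for C8-O7 at the transition state. Which of the two new bonds has come further there? A convention is needed for that: bond orders are Wiberg bond orders in the IAO basis, at B3LYP-D3(BJ)/def2-SVP. By this measure, at the transition state, C4-C5 is further along than C8-O7, and along the path the transition state is central.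

The energies are the second test, and they too need a convention: energies are given in electronic energy at ωB97M-V/def2-TZVP//B3LYP-D3(BJ)/def2-SVP in the gas phase, unless something else is named, and a barrier is counted from the complex of the two partners. The anchor is a median barrier of the class of 58.0 kcal/mol in electronic energy above the complex of the two partners. The spread around it is marked by a 10th-percentile barrier of the class of 35.1 kcal/mol and by a 90th-percentile barrier of the class of 71.6 kcal/mol. What does the card then say for this reaction, taken out of the count? In the comparison, the class card's estimate of 58.7 kcal/mol for the barrier in electronic energy above the complex of the two partners at ωB97M-V/def2-TZVP//B3LYP-D3(BJ)/def2-SVP in the gas phase, made without this reaction, came out 13.2 kcal/mol too high. How reliable is such a left-out estimate across the set? The card's self-test returns a mean absolute error of 12.3 kcal/mol for the card's own estimate of the barrier in electronic energy (the median of the other members), each member left out in turn, and for 5% of the members the left-out estimate lies within two kcal/mol of the calculated barrier. The thermochemistry of the set is described by a median reaction energy of the class of 8.9 kcal/mol in electronic energy. For the present addition the path connects its two end minima with a reaction energy of 5.3 kcal/mol in electronic energy between the minima at the two ends of the path at ωB97M-V/def2-TZVP//B3LYP-D3(BJ)/def2-SVP in the gas phase. The calculation on this reaction itself finds a 45.5 kcal/mol barrier in electronic energy above the complex of the two partners at ωB97M-V/def2-TZVP//B3LYP-D3(BJ)/def2-SVP in the gas phase.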